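How high is the barrier when these two rings turn past each other? A student can ask that in one line, and the answer begins at the drawing.

`C(=O)(c1c[cH:4][c:10](-[c:3]2[c:2]3[cH:7]n[nH]c3cc(C(F)(F)F)[cH:5]2)[c:9](c1)[O:1]C)NC`

The moving part is C3-C10, the single bond that joins the two aromatic units. On the C10 side sits a benzene ring with a methoxy group and, opposite C10, an amide whose nitrogen bears a methyl group. On the C3 side sits a six-membered ring fused to a five-membered ring that holds a pair of adjacent nitrogen atoms, and the six-membered ring also carries a trifluoromethyl group. The motion is a turn about the bond linking two aromatic rings, by way of the flat form. Of the four atoms beside the axis, C2 belongs to a fused ring, C5 bears a hydrogen, C9 bears a methoxy group and C4 bears a hydrogen. The neural network potential OrbMol v2 provided energies and geometries. In the flat form C2 lines up with C4, and C5 with C9. A second flat form, C2 beside C9, was left out.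

A forecaster looked at the drawing alone and reasoned from those flanking positions. The forecaster saw that this flat form kept the two worst partners apart, with H7 leaning toward H4 and H5 meeting O1. The five-membered ring, the forecaster judged, splayed H7 outward, away from the moving bond, which made that contact milder than in a six-membered peri case yet still worse than a plain pair of ortho hydrogens. The methoxy oxygen seemed small, its methyl free to point away, and its short contact with H5 looked partly relieved by weak attraction between the two atoms. The forecaster pictured the top spreading the load by widening the angles at C3 and C10 and bending the bond a little. Starting from the low barrier of plain biphenyl, the forecaster added a share for the methoxy group and another for the peri-like contact, and took the resting twist to be wider than in biphenyl. The amide and trifluoromethyl groups were judged too remote to matter beyond a faint electronic touch.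

Now for what the calculation found. The potential approximates ωB97M-V in def2-TZVPD. Begin with the structures along the path. The angle between the two ring planes is about 50° at the outset, 0° at the top and about 50° at the finish. The dihedral angle C2-C3-C10-C9 is 180° at the top. On the edge where C2 faces C4, the closest contact at the top is H7···H4 at 1.74 Å. At the top, where C5 meets C9, H5···O1 is down to 1.95 Å. C3-C10 measures 1.50 Å at the top, against 1.48 Å at the outset and 1.48 Å at the finish. At the top the angle C5-C3-C10 comes to 121°; it is 122° at the outset and 122° at the finish. Energies come next. Barriers count from the first minimum, in gas-phase electronic energy. The answer to the opening question is that the path crosses a saddle point 8.3 kcal/mol above the start. One initial conformer stands behind the barrier. End minus start comes to 0.1 kcal/mol, and the two count as level. That leaves the forecast to be scored. The guess for the barrier, 6.0 kcal/mol, ended up 2.3 kcal/mol too low. The guess for the twist at the start, 56°, lay about 6° too wide.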